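Question: in the loss of methane from `[CH3:1][O:8][C:2](C)(C)[CH3:9]`, which bonds change, what does the saddle point look like, and how high is the barrier?

Read the structures as drawn. C2 is a quaternary carbon that carries three methyl groups, one of them C9, and the oxygen O8. O8 in turn carries the methyl carbon C1, to which H1 is bonded. In the products `[CH2-:1][O+:8]=[C:2](C)C` and `[CH4:9]`, C9 holds the former H1, O8 bears a formal positive charge and C1 a formal negative one. Between the two pictures C2-C9 breaks, C1-H1 breaks and C9-H1 forms. The labelled reaction is `C[C:2](C)([O:8][CH3:1])[CH3:9]>>C[C:2](C)=[O+:8][CH2-:1].[CH4:9]`. At the transition state the reacting atoms C2, O8, C1, H1 and C9 form a ring of five atoms.

What would one expect from the structures alone? The forecaster reasoned that the two methyl groups remaining on C2 would support positive character growing at C2 and O8. It reasoned that nothing would support the negative charge developing on C1. The forecaster argued that two strong bonds would be given up for a return too small to pay for them, so the product should lie high above the reactant and the barrier should be very large. The forecaster pictured a saddle point with the carbon-carbon bond stretched a long distance, while the new bond to hydrogen would still be well short of its final length. It concluded that C2-C9 would be the bond further along than C9-H1.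

The energies at B97-D3/def2-mSVP are electronic energies in the gas phase, each side as the set optimised it, the molecules of a side together as one complex: the energies and the saddle point come from the data set of Grambow, Pattanaik and Green, which checked that the motion of the imaginary mode fits the bonds that change and reports no path followed down from the saddle point. Ours, at B3LYP-D3(BJ)/def2-SVP on the set's geometries, are the bond orders (Wiberg, IAO basis), the IAO charges and any energy named at that level.

Now the geometry. The optimised saddle point shows 1.38 Å for C9-H1 and 1.41 Å for C1-H1 and 2.46 Å for C2-C9 at the transition state. For reference, the calculation has C2-C9 measuring 1.54 Å in the reactant and C1-H1 measuring 1.10 Å. On the new bond to hydrogen, the blind forecast of 1.45 Å for C9-H1 at the transition state came out 0.07 Å too long, which counts as a hit. For the breaking carbon-carbon bond, the finding is that the forecast of 2.25 Å for C2-C9 came out 0.21 Å too short.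

How far has each bond come? For the hydrogen between its two carbons, at the transition state, C9-H1 and C1-H1 are about equally far along. In shares of bond order, C9-H1 has made 51% of its change in bond order at the transition state, and C2-C9 has made 66% of its change in bond order. The blind forecast that C2-C9 would be further along than C9-H1 at the transition state has the numbers leaning in its favour: they put C2-C9 ahead, though not by enough on every measure for a firm call. As to where the saddle point stands between the two sides, the transition state is central.

Finally the energies. The climb comes out as a 76.6 kcal/mol barrier above the reactant. The blind forecast of 88.0 kcal/mol for the barrier came out 11.4 kcal/mol too high. The two sides differ by a 52.4 kcal/mol reaction energy. For the way back the calculation finds a reverse barrier above the products' complex that comes to 24.2 kcal/mol.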